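We begin at the reactant end of the path, before any bond has started to change. The step as drawn is `C1CC([C@@H:8]([CH2:9][CH:5]=[CH2:7])[CH:4]=[CH2:3])C1>>C1CC(/[CH:8]=[CH:4]\[CH2:3][CH2:7][CH:5]=[CH2:9])C1`. The step drawn here, read from left to right, is a Cope rearrangement.

The reactant, `C1CC([C@@H:8]([CH2:9][CH:5]=[CH2:7])[CH:4]=[CH2:3])C1`, is a diene, and its six labelled carbons run in an open chain: C3, C4, C8, C9, C5, C7. Its two double bonds are C4-C3 and C7-C5, and the two carbons between them, C8 and C9, are saturated. C3 and C7 are the terminal methylene carbons of the chain, and C9 is a methylene carbon inside it. C4 and C5 each carry one hydrogen. C8 is the stereocentre of the reactant: it bears a hydrogen, the cyclobutyl group, C4 and C9. The cyclobutyl group is a saturated ring of four carbons, attached to C8 through one ring carbon, and it is the one substituent on the chain. Every other reacting atom carries hydrogens alone beyond its chain neighbours.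

In this step C7-C3 forms, joining the two terminal methylene carbons, and C9-C8 breaks. C5-C9 rises to a double bond, and C8-C4 rises to a double bond. C7-C5 drops to a single bond, and C4-C3 drops to a single bond. Read as two three-carbon units, C3, C4, C8 and C7, C5, C9, the reactant links them at C8 and C9, and the product links them at C3 and C7.

The product, `C1CC(/[CH:8]=[CH:4]\[CH2:3][CH2:7][CH:5]=[CH2:9])C1`, is again a diene, with its double bonds at C8-C4 and C5-C9. Its chain now runs C8, C4, C3, C7, C5, C9, so that C3 and C7 are neighbouring methylene carbons and C9 is a terminal methylene carbon. The cyclobutyl group stays on C8, which is no longer a stereocentre, and across C8-C4 the cyclobutyl group and C3 are drawn cis. None of the bonds of the four-membered ring is among those that change. At the saddle point the six reacting atoms form a ring with the shape of a chair.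

At B3LYP-D3(BJ)/def2-SVP in the gas phase: electronic energies, counted from the minimum at the reactant end of the path; a bond's progress is the share made of its change in Wiberg bond order between the path's two ends. The barrier comes to 31.0 kcal/mol, the reaction energy to -2.3 kcal/mol. At the saddle point C7-C3 measures 2.12 Å (bond order 0.45) and C9-C8 measures 2.11 Å (bond order 0.45). On the mean the two forming and breaking bonds have come 50% of their way at the saddle point; the 509 steps of its class computed alike show a median of 49%, eight of ten between 47% and 53%: this step lies inside that span. These steps split at their median reaction energy, -2.0 kcal/mol: the half with the lower reaction energies has its saddle points at a median of 48%, the other half at 50%: in this class the bonds have come less far at the saddle points of the steps with the lower reaction energies; this step is of the half with the lower reaction energies. From class to class: of the 87 classes computed alike, the third whose median reaction energies are the most downhill (-107.9 kcal/mol to -31.5 kcal/mol) has its classes' saddle points at a median of 27%, the middle third 39%, the third at the uphill end (-9.5 kcal/mol to +39.7 kcal/mol) 51%; this step's class, at -2.0 kcal/mol, is of the last third; for related steps textbooks know this direction, the more downhill the earlier the saddle point, as the Hammond postulate. A next step of this step's class has 4 points to allow for around the class's median: eight of ten or more of its steps keep within that; less far the lower that next step's reaction energy.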